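A: Start with `[CH2:1]=[CH:5]C(=[OH+])/[CH:2]=[CH:4]/C(F)(F)F`. The carbon bearing the protonated oxygen carries two arms. One is a plain vinyl arm: C5 sits next to that carbon, and C1 is its methylene end, with hydrogens alone. The other runs through C2 to C4, and C4 bears the trifluoromethyl group.

B: So the two arm ends are C1 and C4. What happens between them?

A: C1-C4 forms. C1-C5 drops to a single bond, C2-C4 drops to a single bond, the bond between C2 and the oxygen-bearing carbon rises to a double bond, and the carbon-oxygen bond drops to a single bond. The product `OC1=[CH:2][C@@H:4](C(F)(F)F)[CH2:1][CH+:5]1` holds a five-membered ring. As drawn, its formal positive charge stands on C5, the oxygen is a neutral hydroxyl group, and C4 is a stereocentre.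

B: How high is the saddle point between those two structures? And when you say "the barrier", which number do you mean? One saddle point can carry several.

A: Take one convention to begin with: energies are given in electronic energy at ωB97M-V/def2-TZVP//B3LYP-D3(BJ)/def2-SVP in the gas phase, unless something else is named, and a barrier is counted from the reactant at its lowest located minimum. The calculation gives this step a barrier in electronic energy above the reactant at its lowest located minimum at ωB97M-V/def2-TZVP//B3LYP-D3(BJ)/def2-SVP in the gas phase that comes to 20.3 kcal/mol.

B: That is the bare electronic energy. What comes in with the vibrations?

A: Zero-point energy is the vibrational energy that a molecule keeps even in its lowest vibrational state. Once it is included, the computed step has a barrier in electronic energy with zero-point energy above the reactant at its lowest located minimum at ωB97M-V/def2-TZVP//B3LYP-D3(BJ)/def2-SVP in the gas phase that comes to 19.4 kcal/mol.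

B: And the enthalpy?

A: Going from electronic energy to enthalpy at B3LYP-D3(BJ)/def2-SVP in the gas phase lowers the barrier, counted from the reactant at its lowest located minimum, by 1.6 kcal/mol.

B: Where does free energy place it?

A: With every mode treated as harmonic, the step has a barrier in free energy (harmonic, 1 atm) above the reactant at its lowest located minimum at ωB97M-V/def2-TZVP//B3LYP-D3(BJ)/def2-SVP in the gas phase that comes to 20.2 kcal/mol. With the low modes handled after Grimme, the step has a barrier in free energy (low modes after Grimme, 1 atm) above the reactant at its lowest located minimum at ωB97M-V/def2-TZVP//B3LYP-D3(BJ)/def2-SVP in the gas phase that comes to 20.2 kcal/mol.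

B: Does the standard state change that?

A: With the other standard state, the step has a barrier in free energy (low modes after Grimme, 1 M) above the reactant at its lowest located minimum at ωB97M-V/def2-TZVP//B3LYP-D3(BJ)/def2-SVP in the gas phase that comes to 20.2 kcal/mol.

B: There is one partner here, so no separated pair to count from. Where else can the count begin?

A: Every barrier so far begins at the lowest minimum of the reactant. The path itself starts from a minimum of its own at the reactant end. Counted from there, the step has a barrier in electronic energy above the minimum at the reactant end of the path at ωB97M-V/def2-TZVP//B3LYP-D3(BJ)/def2-SVP in the gas phase that comes to 18.7 kcal/mol.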